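As drawn in `CO[CH:9]=[C:3]=O.C1CO[CH:6]=[CH:8]C1>>CO[C@@H:9]1[C:3](=O)[C@H:6]2OCCC[C@@H:8]12`, a methoxy group sits on C9, which also carries one hydrogen, and a carbonyl oxygen sits on C3. On the alkene, the ring oxygen sits on C6 and a ring methylene sits on C8, and each of these two carbons carries one hydrogen.

The step drawn here, read from left to right, is a [2+2] cycloaddition of a ketene with an alkene to a cyclobutanone.

Which molecule brings which atoms? The ketene `CO[CH:9]=[C:3]=O` brings C9 and C3, joined by a double bond, and C3 also holds a double bond to its oxygen. The alkene `[CH:8]1=[CH:6]OCCC1` brings C6 and C8, joined by the one double bond of a six-membered ring. That ring consists of one oxygen, C6, C8 and three methylene groups.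

Which bonds change, and between which atoms? Two bonds form, both between the two molecules. C9-C8 is a new bond, joining the carbon with the methoxy group to the carbon with the ring methylene. C3-C6 is a new bond, joining the carbonyl carbon to the carbon with the ring oxygen. C9-C3 drops to a single bond. C6-C8 drops to a single bond. The carbonyl group at C3 stays a carbonyl group as drawn, and no hydrogen passes from one molecule to the other.

What is new in the product `CO[C@@H:9]1[C:3](=O)[C@H:6]2OCCC[C@@H:8]12`? A four-membered ring of C9, C3, C6 and C8 is new, and it shares C6-C8 with the six-membered ring. C3 stands in the new ring as a ketone carbon, while C9, C6 and C8 each keep their hydrogen and their group.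

Both barriers count from the separated molecules, at B3LYP-D3(BJ)/def2-SVP, with geometries and harmonic frequencies of that level, as ideal gases at 298.15 K and 1 atm each; in this class two molecules meet at the saddle point. The Gibbs free energy of activation is the electronic barrier plus the changes in zero-point energy and thermal enthalpy, plus the entropy term, which is minus the temperature times the change in entropy.

In electronic energy 12.1 kcal/mol, in free energy 26.7 kcal/mol: this reaction's correction comes to +14.6 kcal/mol. Two molecules become one unit at the saddle point, so free motion turns into vibration: the entropy term alone comes to +13.7 kcal/mol.

86 reactions of the class are counted: their median correction is +14.1 kcal/mol, and four of five run from +12.9 kcal/mol to +14.9 kcal/mol; here it lies inside that range. Adding 14.1 kcal/mol to the electronic barrier of each of these reactions gave the one in free energy to within 1.2 kcal/mol in at least four cases in five: the margin to keep. 12.1 kcal/mol plus 14.1 kcal/mol makes 26.2 kcal/mol; computed: 26.7 kcal/mol; the gap, 0.5 kcal/mol, lies inside the margin.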